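`C[CH:4]=[N+:1]=[N-:2].C/[N:3]=[CH:8]/CC(F)F`

C4-C8 and N2-N3 are the two bonds to be made in `C[CH:4]=[N+:1]=[N-:2].C/[N:3]=[CH:8]/CC(F)F>>C[C@H:4]1[N:1]=[N:2][N:3](C)[C@@H:8]1CC(F)F`, and no bond breaks outright; C4-N1 drops to a single bond, and C8-N3 drops to a single bond.

The step drawn here, read from left to right, is a 1,3-dipolar cycloaddition of a diazo compound to an imine.

What does the diazo partner bring? In `C[CH:4]=[N+:1]=[N-:2]`, C4 is the carbon end of the diazo unit, and it bears a methyl group and one hydrogen. N1 is the central nitrogen, with a formal positive charge, and N2 is the terminal nitrogen, with a formal negative charge.

What does the imine bring? In `C/[N:3]=[CH:8]/CC(F)F`, N3 bears a methyl group. C8 bears one hydrogen and a methylene group, and that methylene group leads on to a carbon bearing two fluorines and one hydrogen.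

What stands at the end? The product `C[C@H:4]1[N:1]=[N:2][N:3](C)[C@@H:8]1CC(F)F` has a five-membered ring, running C4, N1, N2, N3, C8 and back to C4. C4 and C8 are both stereocentres in this drawing, each with its configuration specified.

Barriers are told in electronic energy, at B3LYP-D3(BJ)/def2-SVP; each barrier stands above the separated molecules; a solvent model enters by single points alone, on the geometries optimised in the gas phase. For this step the calculation gives a barrier of 12.2 kcal/mol in a conductor-like polarizable continuum model of acetonitrile and of 11.8 kcal/mol in the SMD (solvation model based on density) continuum model of acetonitrile: a change of -0.4 kcal/mol. Taking the 65 counted steps of the class together, the median of the shifts is -0.9 kcal/mol, and -1.5 kcal/mol to -0.4 kcal/mol is the span of eight in ten; this step is one of the counted; it lies at the upper edge of that span. With a further step of the class in view, the barrier in the conductor-like model of acetonitrile less 0.9 kcal/mol serves as the estimate of the one in the SMD model of acetonitrile, the margin being 0.6 kcal/mol, the span's greatest distance from the median; the margin takes up the spread of the shift: how near a continuum model comes to a real solvent is another matter; more than half of the median shift is margin here (0.6 kcal/mol of 0.9 kcal/mol): the direction carries to a further step, the size much less so. Carried out on this step, the rule gives 12.2 kcal/mol less 0.9 kcal/mol, that is 11.3 kcal/mol; in the SMD model of acetonitrile the calculation finds 11.8 kcal/mol, so that 0.5 kcal/mol lies between the two, inside the margin; the barrier in the conductor-like model of acetonitrile, left as it is, lies 0.4 kcal/mol from the value computed in the SMD model of acetonitrile: nearer than the rule's estimate.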